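Here is the step as drawn, with the groups on the reacting atoms in view: `[C@@H]12[C@@H]3C(=O)N(C([C@@H]3[C@@H]1[C@@H]1C=C[C@H]2[C@@H]2[C@H]1C(N([CH:4]OC(=O)C)C2=O)=O)=O)[C@H](OC(=O)C)C(O)=O.[CH:1](C(OC)=O)=[CH2:2]>>O=C(O[C@@H:4]([CH2:2][CH:1]C(OC)=O)N1C(=O)[C@H]2[C@H]([C@H]3C=C[C@@H]2[C@H]2[C@@H]3[C@H]3C(=O)N(C(=O)[C@H]32)[C@@H](C(=O)O)OC(C)=O)C1=O)C`. In the substrate, C4 is the radical carbon, and it bears one hydrogen, an acetoxy oxygen and an imide nitrogen. In the methyl acrylate, C1 bears the ester group and C2 is the methylene end of the double bond. What happens here is an attack of a carbon radical on an alkene bearing an acceptor group. One bond forms, C4-C2, and C2-C1 drops to a single bond. In the product the radical sits on C1, next to the ester group.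

The forecaster reasoned that the lone pairs on oxygen and nitrogen should stabilise the radical, though their acyl groups would weaken that help. It expected a somewhat nucleophilic radical that should pair well with the acrylate. The forecaster reasoned that the two substituents should hinder approach to the alkene. It assumed the partners would be bound to each other by contacts with the carbonyl groups. Losing some of that binding should add to the barrier. The forecaster thought the addition should be clearly exothermic, so the transition state should be early. A stabilised radical should push it slightly later than a very reactive radical would.

The alkene in the computation shows a C2-C1 length of 1.32 Å in the path's first minimum. For the forming bond the computed structure shows C4-C2 of length 2.25 Å in the transition structure, alongside C2-C1 measuring 1.36 Å in the transition state. The forecast of 2.27 Å for C4-C2 came out 0.02 Å too long. The finished structure has a C4-C2 length of 1.53 Å at the end of the path, with a C2-C1 length of 1.49 Å at the path's product end.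

How high is the climb? The scale is gas-phase electronic energy, from the complex of both partners. The source of the energies and structures is the neural network potential OrbMol v2. The addition comes with a barrier of 5.4 kcal/mol. The blind forecast of 9.0 kcal/mol for the barrier lay 3.6 kcal/mol too high. And where does the step finish? The calculation arrives at a reaction energy that comes to -25.5 kcal/mol from the first minimum to the last. The barrier starts from a single conformer and arrangement of the partners, and a lower one is not ruled out. The potential approximates ωB97M-V in def2-TZVPD.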